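The bonds to make and break stand in the labelled reaction `FC(F)(F)O[C:5]1=[CH:1][CH2:3]O[CH2:9]1>>FC(F)(F)O[c:5]1[cH:1][cH:3]o[cH:9]1.[H][H]`: H3-H9 forms, while H3-C3 and C9-H9 break. As drawn, from left to right, this step is a loss of dihydrogen from a five-membered ring (a 1,4-elimination across the ring).

The starting material, `FC(F)(F)O[C:5]1=[CH:1][CH2:3]O[CH2:9]1`, is a dihydrofuran: a five-membered ring of four carbons and one oxygen. Going round the ring from the oxygen, the atoms are C9, C5, C1 and C3, and then the oxygen again. The one carbon-carbon double bond of the ring lies between C5 and C1. C9 and C3 are the two ring carbons joined to the oxygen, and each of them carries two hydrogens. One on each carbon is lost: H9 on C9, H3 on C3. The other hydrogen on each of these carbons stays in place through the step. C1 bears one hydrogen, which also stays. C5 bears no hydrogen; it carries the trifluoromethoxy group, through an oxygen joined to a carbon with three fluorines. None of the bonds of that group stands among those that change. The ring oxygen keeps both its bonds, to C9 and to C3.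

The two hydrogens that are lost stand on separate atoms in the starting material, with the ring oxygen between those atoms on one side and C5 and C1 on the other. H3 and H9 become one molecule, `[H][H]`, the second product. The carbon skeleton changes in the same step: C1-C5 drops to a single bond, C3-C1 rises to a double bond and C5-C9 rises to a double bond. The product `FC(F)(F)O[c:5]1[cH:1][cH:3]o[cH:9]1` is a furan, with two new double bonds in its ring and one hydrogen each on C9 and C3.

Both barriers count from the reactant at its lowest located minimum, at B3LYP-D3(BJ)/def2-SVP, with geometries and harmonic frequencies of that level, as an ideal gas at 298.15 K and 1 atm; in this class one molecule passes through the saddle point. A Gibbs free energy of activation adds to the electronic barrier the changes in zero-point energy, thermal enthalpy and, times minus the temperature, entropy. This reaction's barrier: 52.6 kcal/mol in electronic energy, 49.0 kcal/mol in free energy; the correction is -3.6 kcal/mol. Four in five of 159 counted reactions of the class show a correction from -4.8 kcal/mol to -3.7 kcal/mol, median -4.1 kcal/mol; here it lies over that range. Among these reactions a correction of -4.1 kcal/mol brought the electronic barrier to the one in free energy, within a margin of 0.7 kcal/mol, in at least four cases in five. Here: 48.5 kcal/mol with the median correction, 49.0 kcal/mol by the calculation: 0.5 kcal/mol apart, inside the margin; the margin is the longer of that range's two sides from the median, so a reaction beyond the end nearer the median can still lie inside it.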